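Student: Which bond forms in `O=S1(c2c([C@H](N1C(c1ccc(cc1)C(F)(F)F)=O)[CH2:7])cccc2C)=O.C(=O)([CH:2]=[CH2:8])OC>>c12[C@H](N(C(c3ccc(cc3)C(F)(F)F)=O)S(=O)(=O)c1c(ccc2)C)[CH2:7][CH2:8][CH:2]C(=O)OC`, and what is the barrier?

Tutor: Begin with the groups on the reacting atoms. C7 is a methylene radical carbon attached to a ring carbon, and that ring carbon also bears the ring nitrogen. This nitrogen carries a sulfonyl group and a benzoyl group with a trifluoromethyl substituent. On the other partner, C8 is the bare methylene carbon of the alkene, and C2 bears the ester group. The new bond C7-C8 forms, and C8-C2 becomes single. In the product, C2 carries the radical, next to the ester group.

As drawn, the step is an attack of a carbon radical on an alkene with an acceptor group.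

From these structures the forecaster reasoned that a primary radical should be reasonably nucleophilic and the acrylate electron-poor, so polar effects should help. It thought the strongly withdrawing ring nitrogen should reduce that help. The forecaster judged that an unconjugated radical centre would gain little stabilization and would stay reactive. The forecaster expected the large substrate to hold the methyl acrylate through dispersion and dipole contacts, and it reasoned that part of this binding would be lost at the saddle point. The forecaster expected an early transition state, and it thought the forming C7-C8 bond would be long there.

Now the geometry. The optimised transition state shows a C7-C8 distance of 2.33 Å in the transition structure and C8-C2 measuring 1.35 Å at the saddle. For comparison, the calculation returns C8-C2 of length 1.33 Å in the path's first minimum, C8-C2 measuring 1.49 Å at the path's product end and C7-C8 measuring 1.54 Å at the end of the path. The blind forecast of 2.30 Å for C7-C8 in the transition state ended up 0.03 Å too short.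

Next comes the height. The origin of energies and coordinates is the neural network potential OrbMol v2. For the energies, barriers start from the complex of the two partners, as gas-phase electronic energy. For this addition the computation returns a barrier of 5.0 kcal/mol. The blind forecast of 8.0 kcal/mol for the barrier turned out 3.0 kcal/mol too high. The energy balance of the step is a reaction energy of -30.5 kcal/mol, between the two end minima. The start is one located arrangement of the partners, in one conformer, which need not be the lowest. The potential imitates ωB97M-V in def2-TZVPD.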